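`CO[C@@H:5]1[CH2:9][CH:7]=[N:4]1`

One four-membered ring stands at the start of both paths. Its atoms are N4, C5, C9 and C7, read round the ring in `CO[C@@H:5]1[CH2:9][CH:7]=[N:4]1`: C5 carries a hydrogen and the methoxy group, C9 is a methylene group, and C7 carries a hydrogen and is double-bonded to N4. The E-imidate path starts from this drawing, the Z-imidate path from `CO[C@H:5]1[CH2:9][CH:7]=[N:4]1`, its mirror image with the opposite hand at C5. The hand drawn is arbitrary, and either enantiomer can take either path.

Does the fork lie in the bonds? Both paths change the same four bonds. C9-C5 breaks, C9-C7 rises to a double bond, N4-C5 rises to a double bond, and C7-N4 drops to a single bond. Read round the ring, the bond that is lost lies across from the double bond of the drawing. The ring opens to a chain: C9 and C7 become a vinyl group on N4, and the methoxy group stays on C5. Nothing leaves and nothing joins, and ring and chain are isomers.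

The fork lies in the name of the chain. The E-imidate path is `CO[C@@H:5]1[CH2:9][CH:7]=[N:4]1>>CO/[CH:5]=[N:4]/[CH:7]=[CH2:9]`, and the Z-imidate path is `CO[C@H:5]1[CH2:9][CH:7]=[N:4]1>>CO/[CH:5]=[N:4]\[CH:7]=[CH2:9]`. The two chains have the same connections and differ in the arrangement about N4-C5. What does each arrangement mean for the transition state on its path, and what barrier does each path have?

The ring bond C9-C5 is the one to watch, the one bond of the four that is drawn as breaking. How far has it gone when each path reaches its saddle point? By bond order is meant the Wiberg bond order in the IAO basis, at B3LYP-D3(BJ)/def2-SVP. C9-C5 has made 45% of its change in bond order at the E-imidate transition state. For the other arrangement, C9-C5 has made 49% of its change in bond order at the Z-imidate transition state.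

How high do the two transition states stand above the ring? What follows is electronic energy at ωB97M-V/def2-TZVP on geometries from B3LYP-D3(BJ)/def2-SVP in the gas phase wherever nothing else is named, with each barrier counted from the reactant at its lowest located minimum. Set side by side in the calculation, from the E-imidate path to the Z-imidate path the barrier in electronic energy above the reactant at its lowest located minimum at ωB97M-V/def2-TZVP//B3LYP-D3(BJ)/def2-SVP in the gas phase goes up by 14.2 kcal/mol, from 24.7 kcal/mol to 38.9 kcal/mol. For the fork drawn at the start, the E-imidate path is favoured over the Z-imidate path, of the paths computed.

What sets the two transition states apart? Does the breaking bond mark a difference between them? The share of its change in bond order that C9-C5 has made at the E-imidate transition state, 45%, and that at the Z-imidate transition state, 49%, are about the same. And their place on the way from ring to chain? The transition state is central in both paths.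

That leaves the open chains themselves. They hold the same atoms, they come from the ring by the same four bond changes, and they part only in the arrangement about N4-C5. How does the energy of each chain stand against that of the ring? The reaction energy in electronic energy between the separate, relaxed molecules of the two sides at ωB97M-V/def2-TZVP//B3LYP-D3(BJ)/def2-SVP in the gas phase on the E-imidate path, -15.3 kcal/mol, is lower than that on the Z-imidate path, -6.4 kcal/mol.

One question remains: what do the two barriers come to with the method that supplied the geometries? The barrier in electronic energy above the reactant at its lowest located minimum at B3LYP-D3(BJ)/def2-SVP in the gas phase on the E-imidate path, 21.6 kcal/mol, is lower than that on the Z-imidate path, 34.6 kcal/mol.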